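Which groups sit on the reacting atoms of `FC(F)(F)c1ccc([C:1]#[N+:4][N-:9][C:8](C2CC2)=[O:6])cc1>>FC(F)(F)c1ccc(-[c:1]2[o:6][c:8](C3CC3)[n:9][n:4]2)cc1`? On the left side, C1 carries a benzene ring with a trifluoromethyl group para to it, and C1 is triple-bonded to N4. N4 bears a formal positive charge, and N9 next to it bears a formal negative charge. C8 carries a cyclopropyl ring and is double-bonded to O6. The right side shows neither formal charge. The new bond is C1-O6, and it joins the two ends of the chain. The product has a five-membered ring with one oxygen and two nitrogens. As drawn, from left to right, this step is a ring closure of an N-acyl nitrile imine to a 1,3,4-oxadiazole.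

Before I accept any barrier for this step, I want to know what the word refers to. How high is the saddle point? Which kind of energy measures it, and from which starting point? Does the answer move when the kind of energy changes?

Throughout, the level is ωB97M-V/def2-TZVP//B3LYP-D3(BJ)/def2-SVP in the gas phase, the energies are given in electronic energy and a barrier is counted from the reactant at its lowest located minimum, unless something else is named. On that footing, the saddle point stands at a barrier of 5.8 kcal/mol at ωB97M-V/def2-TZVP//B3LYP-D3(BJ)/def2-SVP in the gas phase, in electronic energy, above the reactant at its lowest located minimum.

Is that bare number enough? It leaves out the vibrations of the molecule. Zero-point energy is the vibrational energy that a molecule keeps even at its lowest quantum level. With it, the calculation arrives at a barrier of 5.4 kcal/mol at ωB97M-V/def2-TZVP//B3LYP-D3(BJ)/def2-SVP in the gas phase, in electronic energy with zero-point energy, above the reactant at its lowest located minimum. Enthalpy brings a barrier of 4.8 kcal/mol at ωB97M-V/def2-TZVP//B3LYP-D3(BJ)/def2-SVP in the gas phase, in enthalpy, above the reactant at its lowest located minimum.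

What of free energy? The harmonic treatment brings a barrier of 6.7 kcal/mol at ωB97M-V/def2-TZVP//B3LYP-D3(BJ)/def2-SVP in the gas phase, in free energy (harmonic, 1 atm), above the reactant at its lowest located minimum. Does the treatment of the low modes matter? The computed value with those modes handled separately is a barrier of 6.2 kcal/mol at ωB97M-V/def2-TZVP//B3LYP-D3(BJ)/def2-SVP in the gas phase, in free energy (low modes after Grimme, 1 atm), above the reactant at its lowest located minimum. And the standard state? At the other standard state, the harmonic treatment brings a barrier of 6.7 kcal/mol at ωB97M-V/def2-TZVP//B3LYP-D3(BJ)/def2-SVP in the gas phase, in free energy (harmonic, 1 M), above the reactant at its lowest located minimum. The low-mode treatment there brings a barrier of 6.2 kcal/mol at ωB97M-V/def2-TZVP//B3LYP-D3(BJ)/def2-SVP in the gas phase, in free energy (low modes after Grimme, 1 M), above the reactant at its lowest located minimum.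

One thing remains to be checked: from where is all this counted? Each figure so far starts from the reactant at its lowest located minimum. The path itself begins at a minimum at its reactant end, and that is a starting point of its own. Counted from there, the saddle point stands at a barrier of 4.6 kcal/mol at ωB97M-V/def2-TZVP//B3LYP-D3(BJ)/def2-SVP in the gas phase, in electronic energy, above the minimum at the reactant end of the path.

Where does the step lead, once the saddle point is passed? The step has a reaction energy of -32.2 kcal/mol at B3LYP-D3(BJ)/def2-SVP in the gas phase, in electronic energy, between the minima at the two ends of the path. The path shows a reaction energy of -41.6 kcal/mol at ωB97M-V/def2-TZVP//B3LYP-D3(BJ)/def2-SVP in the gas phase, in electronic energy, between the minima at the two ends of the path.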